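The bonds to be made and broken are read from the reaction as drawn: `CC[C:7](C)=[N+:1]=[N-:9].OC[C:6]#[CH:2]>>CC[C@@:7]1(C)[N:1]=[N:9][CH:2]=[C:6]1CO`. As drawn, from left to right, this step is a 1,3-dipolar cycloaddition of a diazo compound to an alkyne. The diazo compound `CC[C:7](C)=[N+:1]=[N-:9]` holds its reacting atoms in the chain C7, N1, N9. C7 is double-bonded to N1, and N1 is double-bonded to the terminal atom N9; N1 bears the formal positive charge and N9 the formal negative charge. Beyond N1, C7 bears a methyl group and an ethyl group and has no hydrogen. The alkyne `[CH:2]#[C:6]CO`, propargyl alcohol, has its triple bond between C6 and C2. C2 is the terminal carbon and bears one hydrogen, while C6 bears the hydroxymethyl group. The hydroxyl oxygen, the methyl group and the ethyl group take no part in the bonds that change. Two bonds form in this step: C7-C6 joins the carbon end of the diazo unit to the substituted alkyne carbon, and N9-C2 joins the terminal nitrogen to the terminal alkyne carbon. As drawn, no bond breaks. C7-N1 drops to a single bond, and the triple bond C6-C2 becomes a double bond, while N1-N9 is drawn as a double bond on both sides of the arrow. At the saddle point the reacting atoms C7, N1, N9, C2 and C6 form a ring of five atoms. The product `CC[C@@:7]1(C)[N:1]=[N:9][CH:2]=[C:6]1CO` is an uncharged five-membered ring with N1 and N9 side by side in it. C7 now bears four different groups, namely methyl, ethyl, N1 and C6, and is a stereocentre; C2 keeps its hydrogen and C6 its hydroxymethyl group. The geometries come from B3LYP-D3(BJ)/def2-SVP; the barriers, electronic energies in the gas phase, count from the separated molecules. This step's barrier reads 15.9 kcal/mol at B3LYP/def2-SVP and 7.9 kcal/mol at B3LYP-D3(BJ)/def2-SVP, a move by -8.0 kcal/mol. For that change the class's median is -7.9 kcal/mol over 226 steps computed alike; eight of ten lie between -9.7 kcal/mol and -6.2 kcal/mol; this step lies inside that span. A next step of this class computed alike: its barrier at B3LYP/def2-SVP plus the class's median, give or take 1.8 kcal/mol, is what to expect at B3LYP-D3(BJ)/def2-SVP: it held in eight of ten or more of these steps. This step's own sum, 8.0 kcal/mol, misses its barrier at B3LYP-D3(BJ)/def2-SVP by 0.1 kcal/mol: within the allowance.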